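`C[N+:2]([C-:9](c1ccc(Br)cc1)[CH:7]=[CH2:3])=[CH2:1]>>C[N:2]1[C:9](c2ccc(Br)cc2)=[CH:7][CH2:3][CH2:1]1`

`C[N+:2]([C-:9](c1ccccc1F)[CH:7]=[CH2:3])=[CH2:1]>>C[N:2]1[C:9](c2ccccc2F)=[CH:7][CH2:3][CH2:1]1`

Each of the two reactions drawn here, read from left to right, is a 1,5-electrocyclisation of a C-vinyl azomethine ylide.

Same in both: the reacting skeleton. N2 carries a methyl group, a double bond to the methylene end C1 and a single bond to C9; C9 carries the aryl ring and a vinyl group made up of C7 and C3. As drawn, N2 has the formal positive charge and C9 the formal negative one. The open chain runs C1, N2, C9, C7, C3, five atoms in all.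

One new bond forms, C1-C3, joining the two chain ends and closing the ring. Nothing breaks as drawn: N2-C1 drops to a single bond, C7-C3 drops to a single bond, and C9-C7 rises to a double bond.

The one change is on the aryl ring at C9. The 4-bromophenyl member has bromine on the ring carbon opposite the point of attachment; the 2-fluorophenyl member has fluorine on a ring carbon adjacent to it. C9 is no end of the new bond: it keeps its three neighbours and stands two bonds from C1 through N2 and two bonds from C3 through C7.

Each product is an uncharged five-membered ring of N2, C9, C7, C3 and C1, with the methyl group on N2 and the aryl ring on C9.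

The energies at both levels rest on the geometries optimised at B3LYP-D3(BJ)/def2-SVP; the zero of both barriers is the reactant at its lowest located minimum; the kind of energy and the medium stay the same throughout: electronic energy, in the gas phase; no lower barrier is named where the two lie within 1.0 kcal/mol.

The barriers at B3LYP-D3(BJ)/def2-SVP are 10.8 kcal/mol for the 4-bromophenyl member and 12.0 kcal/mol for the 2-fluorophenyl member; the gap is 1.2 kcal/mol, and the lower barrier is the 4-bromophenyl member's.

At ωB97M-V/def2-TZVP the calculation gives 9.1 kcal/mol for the 4-bromophenyl member and 10.6 kcal/mol for the 2-fluorophenyl member: the 4-bromophenyl member has the lower barrier, by 1.5 kcal/mol.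

Set against B3LYP-D3(BJ)/def2-SVP, ωB97M-V/def2-TZVP moves the 4-bromophenyl member's barrier by -1.7 kcal/mol and the 2-fluorophenyl member's by -1.4 kcal/mol: the gap (the 2-fluorophenyl member's barrier less the 4-bromophenyl member's) goes from +1.2 kcal/mol to +1.5 kcal/mol and so moves by 0.3 kcal/mol.

For the 123 pairs counted in this class, which 79 reactions make up, a single barrier moves by a median of 0.8 kcal/mol, the gap of a pair by a median of 0.3 kcal/mol, signs left aside; eight of ten gaps stay within 1.1 kcal/mol; of the 61 pairs whose gap is called at B3LYP-D3(BJ)/def2-SVP, the order at ωB97M-V/def2-TZVP is the same in 50, the reverse in none and too close to call in 11; this pair is among those counted.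

Should a further pair of this class come up, the gap at ωB97M-V/def2-TZVP is usually found within 1.1 kcal/mol of the gap at B3LYP-D3(BJ)/def2-SVP; against a gap's 0.3 kcal/mol, a barrier's own median move is 0.8 kcal/mol: twice as much or more; these numbers leave aside how near either level comes to the truth.

This pair's gap moves by 0.3 kcal/mol, within the allowance of 1.1 kcal/mol; the pair's order holds: the 4-bromophenyl member has the lower barrier at B3LYP-D3(BJ)/def2-SVP and at ωB97M-V/def2-TZVP.

How often such an estimate holds was counted on some computed cases of the class; for further cases it may hold less often.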